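Step to keep in mind, as drawn: `CC(C)[N:6]=[N+:5]=[N-:2].COC(=O)[C:3]#[N:7]>>COC(=O)[c:3]1[n:6](C(C)C)[n:5][n:2][n:7]1`.

An isopropyl group sits on N6, the substituted end of the azide chain N6, N5, N2, and a methyl ester group sits on C3, the cyano carbon. N2 and N7 are the bare ends: neither carries a substituent.

As drawn, from left to right, this step is a 1,3-dipolar cycloaddition of an organic azide to a cyano group.

On the left stand two separate molecules: isopropyl azide, `CC(C)[N:6]=[N+:5]=[N-:2]`, with a formal plus on N5 and a formal minus on N2, and the cyano ester `COC(=O)[C:3]#[N:7]`, whose C3-N7 is drawn as a triple bond. On the right stands one molecule, the tetrazole `COC(=O)[c:3]1[n:7][n:2][n:5][n:6]1C(C)C`, with no formal charges as drawn. Two bonds form: N6-C3 joins the substituted azide end to the cyano carbon, and N2-N7 joins the other azide end to the cyano nitrogen. That closes a five-membered ring of four nitrogens and one carbon: C3, N6, N5, N2, N7. No pair of atoms bonded on the left comes apart on the right, though the triple bond of C3-N7 is gone, and that pair now stands in the ring. In the product the ester group on C3 and the isopropyl group on N6 stand on neighbouring ring atoms.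

A single level serves throughout, B3LYP-D3(BJ)/def2-SVP in the gas phase, for geometries and harmonic frequencies too; both reaction energies are taken between the separate, relaxed molecules of the two sides, the reactant side's energy being taken off the product side's; throughout this class two molecules become one; ideal gases, 1 atm for each species, 298.15 K: so the free energies are defined; the entropy term is the step's change of entropy times minus the temperature, and entropy that is lost gives that term a plus sign. This step's reaction energy is -39.8 kcal/mol in electronic energy and -22.2 kcal/mol in free energy: a correction of +17.6 kcal/mol. Two molecules end as one, so free motion has turned into vibration: the entropy term alone comes to +14.5 kcal/mol; zero-point energy and thermal enthalpy make up the other +3.1 kcal/mol of the correction. Over 30,148 computed steps of every class in which two molecules become one (up to 28 non-hydrogen atoms), the median of the corrections is +18.1 kcal/mol and four in five fall between +16.0 kcal/mol and +19.8 kcal/mol; so the rule by the count of molecules reads, for a step of no known class: its electronic reaction energy plus 18.1 kcal/mol, with 2.1 kcal/mol as the margin. The margin is too narrow for some kinds of joining, though, whose correction is only about 15 kcal/mol. In this class by itself 31 steps are counted: a median correction of +17.5 kcal/mol, with four in five from +16.9 kcal/mol to +18.2 kcal/mol; the step told here stands inside that range. The class's rule gives a further step's reaction energy in free energy as its electronic reaction energy plus 17.5 kcal/mol, and its margin is 0.7 kcal/mol, the greatest distance from the median inside that range; at least four in five of the counted steps lie within it; it is the correction's spread that the margin measures: how accurate the reaction energy is at this level is another matter. Worked on this step, the rule by the count of molecules gives -21.7 kcal/mol; the calculation has -22.2 kcal/mol; the two lie 0.5 kcal/mol apart, inside the count's margin of 2.1 kcal/mol. The class's rule, worked likewise: -39.8 kcal/mol plus 17.5 kcal/mol gives -22.3 kcal/mol, and that lies 0.1 kcal/mol from the computed -22.2 kcal/mol, inside the class's margin of 0.7 kcal/mol; of the two the class's rule lands nearer.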